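The ring in which the bonds change holds five reacting atoms at the exo transition state of the step `Fc1cccc(/[CH:1]=[S+:9]/[O-:3])c1.CS[CH:2]=[CH2:5]>>CS[C@H:2]1[O:3][S:9][C@H:1](c2cccc(F)c2)[CH2:5]1`. Three of these atoms come from one reactant, the chain C1, S9, O3. C1 carries one hydrogen and a benzene ring with fluorine meta to the point of attachment, C1-S9 is drawn as a double bond, and the formal charges stand as plus on S9 and minus on O3. The other two atoms come from the alkene. C2 carries one hydrogen and a methylthio group, and C5 is the methylene end of the double bond C5-C2.

The product can be traced atom by atom: C1 is joined to C5, C5 to C2, C2 to O3, O3 to S9, and S9 to C1. As drawn, it is a saturated five-membered ring. The two ends of the chain each gain a partner from the alkene: C1 bonds to the methylene carbon C5, and O3 bonds to C2, the carbon with the methylthio group. C2 therefore holds oxygen and sulfur on one carbon, while C5 stands as a methylene group between C1 and C2. The formal charges of the three-atom reactant are absent from the product as drawn, where S9 has two single bonds, one to O3 and one to C1. C1 and C2 are stereocentres in the product, each drawn with a defined configuration. The benzene ring and the methyl group stay attached as they were.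

How high is the barrier to this step?

Each number in a solvent rests on single points at the gas-phase geometries, in electronic energy at B3LYP-D3(BJ)/def2-SVP, and is set against the gas phase; the barrier is counted from the complex of the two partners; up to 0.5 kcal/mol counts as about the same. The calculation gives a barrier of 13.3 kcal/mol in the gas phase. The conductor-like model lowers the barrier by 0.5 kcal/mol in acetonitrile and lowers it by 0.2 kcal/mol in toluene: both count as about the same as in the gas phase. SMD lowers the barrier by 1.5 kcal/mol in acetonitrile and lowers it by 0.9 kcal/mol in toluene. Between the conductor-like model and SMD the barrier differs most for acetonitrile: by 1.0 kcal/mol, SMD's being the lower. Charges are IAO charges. The labelled atoms are, as drawn, C1, S9 and O3 of the three-atom reactant and C2 and C5 of the alkene; at them C1-C5 and O3-C2 form, and C1-S9 and C5-C2 drop to single bonds. The labelled atoms bear 0.40 e less charge, whatever its sign, at the transition state than at the reactant end of the path. Of every 100 steps computed alike whose labelled atoms bear over 0.10 e less charge, signs aside, at the transition state, acetonitrile in the conductor-like model lowers the barrier in 31, leaves it about the same in 35 and raises it in 34: this step is one of the 35 with about the same barrier; in SMD acetonitrile lowers this step's barrier.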